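Notes to self on inserting carbon monoxide into a carbon-carbon bond. Start from what is drawn. The two reactants are `[C-:9]#[O+:8]` and `[H]/N=[CH:1]/[C:3](=O)NC`. In the second molecule C1 is the imine carbon: it carries one hydrogen and is doubly bonded to a nitrogen that has a hydrogen of its own. C3 is the amide carbonyl carbon, with its oxygen and a nitrogen that bears a methyl group. C1 and C3 are directly bonded. Carbon monoxide is drawn with a formal negative charge on C9 and a formal positive charge on O8.

The product is `[H]/N=[CH:1]/[C:9](=[O:8])[C:3](=O)NC`. Here C9 sits between C1 and C3 as a ketone carbon, still attached to O8. Reading the two sides against each other gives the list of changes. C3-C9 forms. C9-C1 forms. C3-C1 breaks. Two bonds form and one breaks, all in the same step, and the reacting atoms C1, C3 and C9 make a ring of three atoms at the transition state. The imine and the amide groups themselves are drawn the same on both sides.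

Questions to carry along the path. Does C9 attach to both carbons at once, or to one of them and then the other? Where on the path does the transition state lie? How high is the barrier?

Two conventions to fix. On the bookkeeping of bonds: bond orders are Wiberg bond orders in the IAO basis and charges are IAO charges. On energies: unless something else is named, an energy here is an electronic energy at B3LYP-D3(BJ)/def2-SVP in the gas phase, and a barrier is counted from the complex of the two partners.

Now walk from the reactant end. The thing to look at in the middle of the path is the triangle: how close C9 stands to each of its two carbon neighbours, and what remains of the bond between them. The calculation finds that at 50% of the stretch of the path in which the bonds change the electronic energy at B3LYP-D3(BJ)/def2-SVP in the gas phase is 66.3 kcal/mol above the complex of the two partners, with C3-C9 at 1.55 Å (bond order 0.81), C9-C1 at 2.17 Å (0.23), C3-C1 at 1.86 Å (0.52).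

That raises the sequence question for the two bonds to C9. As for that, along the path C3-C9 changes before C9-C1. For the old bond against the amide-side bond, along the path C3-C1 lags behind C3-C9.

Next, where is the top? In the calculation the transition state lies at 59% of the stretch of the path in which the bonds change. Judged by how far the bond changes have come, the transition state is late.

The height at that top is a barrier in electronic energy above the complex of the two partners at B3LYP-D3(BJ)/def2-SVP in the gas phase that comes to 69.7 kcal/mol. Redoing the energy on the same geometry yields a barrier in electronic energy above the complex of the two partners at ωB97M-V/def2-TZVP//B3LYP-D3(BJ)/def2-SVP in the gas phase that comes to 74.9 kcal/mol.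

Is there any resting point hidden on the way, given the order of events? Computed answer: the path has a single stage.

Finally the product end. What to check there is whether C9 now has both of its carbon neighbours at bonding distance, and how far apart C1 and C3 have moved. Close to the end of the stretch, at 99% of the stretch of the path in which the bonds change the electronic energy at B3LYP-D3(BJ)/def2-SVP in the gas phase is 19.3 kcal/mol above the complex of the two partners, with C3-C9 at 1.52 Å (bond order 0.89), C9-C1 at 1.61 Å (0.86), C3-C1 at 2.25 Å (0.04).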